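`CC(C)(C)/[CH:6]=[N+:3](/C)[O-:9].C1[CH:8]=[CH:7]1>>CC(C)(C)[C@@H:6]1[N:3](C)[O:9][C@@H:7]2C[C@H:8]12`

`C/[CH:6]=[N+:3](/C)[O-:9].C1[CH:8]=[CH:7]1>>C[C@H:6]1[N:3](C)[O:9][C@H:7]2C[C@@H:8]12`

The pair shown is made of two reactions of a single class: from left to right as drawn, a 1,3-dipolar cycloaddition of a nitrone to an alkene each time.

Single change between the two: the group on C6, tert-butyl in the tert-butyl member, methyl in the methyl member. Left-hand side in each member: a nitrone and the same alkene. In the nitrone, C6 is double-bonded to N3, which carries a formal plus charge; O9 on N3 carries a formal minus charge. The alkene is a three-membered ring, with the double bond C8-C7 and a methylene carbon bonded to both. Right-hand side: one molecule of two fused rings, with no formal charge on N3 or O9. For both members, two bonds are new: C6-C8 forms and O9-C7 forms. They close a five-membered ring of C6, N3, O9, C7 and C8, and that ring shares C7 and C8 with the three-membered ring. C6-N3 drops to a single bond, and C8-C7 drops to a single bond. No bond between two atoms is lost outright. The changed group sits directly on C6 on each side: on the left-hand side on the carbon double-bonded to N3, on the right-hand side on the ring carbon bonded to N3 and C8. So it stands on an atom whose bonds change.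

The same structures, optimised at B3LYP-D3(BJ)/def2-SVP, are used for both kinds of energy, and the harmonic frequencies come from that level; the reaction energies compared come from the single level B3LYP-D3(BJ)/def2-SVP, for the gas phase; which member has the lower, that is the more negative, reaction energy is said only for differences above 1.0 kcal/mol; a reaction energy is, for both members, the difference between the separate, relaxed molecules of the two sides, left-hand side subtracted from right-hand side; in the zero-point-corrected energy each molecule's electronic energy is raised by the zero-point energy of its harmonic vibrations. The tert-butyl member has a reaction energy of -51.3 kcal/mol in electronic energy, the methyl member one of -53.8 kcal/mol: the methyl member is lower in reaction energy by 2.5 kcal/mol. In the zero-point-corrected energy the tert-butyl member shows a reaction energy of -46.4 kcal/mol, the methyl member one of -48.7 kcal/mol: the methyl member is lower in reaction energy by 2.3 kcal/mol. On paper, the methyl member's reaction forwards and the tert-butyl member's backwards add up to an exchange, whose energy is the methyl member's reaction energy less the tert-butyl member's. Between electronic energy and the zero-point-corrected energy the shifts in reaction energy are +4.9 kcal/mol for the tert-butyl member, +5.1 kcal/mol for the methyl member: the difference goes from -2.5 kcal/mol to -2.3 kcal/mol, a change of 0.2 kcal/mol. Within the class (286 counted pairs from 353 reactions), the median sizes are 4.3 kcal/mol for the shift of a reaction energy and 0.2 kcal/mol for the change of a difference; in eight pairs out of ten the change stays at 0.5 kcal/mol or less; ranking is possible in electronic energy for 195 pairs: in the zero-point-corrected energy the ranking comes out the same in 190, opposite in none, too close to call in 5; this pair was itself counted. For a pair of the class that was not counted, take the difference in the zero-point-corrected energy to be its value in electronic energy: within 0.5 kcal/mol of that value eight times out of ten; the ranking is kept in 190 of 195 ranked pairs; the 0.2 kcal/mol of a difference compares with 4.3 kcal/mol for a reaction energy on its own: at least double; what is measured is the change of the kind of energy, not the error of the harmonic treatment. The rule, applied to this pair, misses by 0.2 kcal/mol, within the 0.5 kcal/mol allowed; in electronic energy as in the zero-point-corrected energy, the lower reaction energy belongs to the methyl member.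

How often such an estimate holds was counted on some computed cases of the class; for further cases it may hold less often.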